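`C[CH:1]=[C:3]=O.Clc1ccccc1[CH:8]=[O:2]`

A methyl group and a hydrogen sit on C1 of the ketene `C[CH:1]=[C:3]=O`, whose central carbon C3 carries the carbonyl oxygen. In the aldehyde `Clc1ccccc1[CH:8]=[O:2]`, C8 bears a hydrogen and a phenyl ring with a chlorine on the ring carbon adjacent to the point of attachment, and O2 is the carbonyl oxygen on C8. The product is `C[C@@H:1]1[C:3](=O)[O:2][C@H:8]1c1ccccc1Cl`. The step drawn here, read from left to right, is a [2+2] cycloaddition of a ketene with a carbonyl compound to a beta-lactone. Two bonds form. C1-C8 is a new carbon-carbon bond, joining the methyl-bearing end of the ketene to the aldehyde carbon. C3-O2 is a new carbon-oxygen bond, joining the central carbon of the ketene to the aldehyde oxygen. C1-C3, a double bond in the ketene, drops to a single bond. C8-O2, a double bond in the aldehyde, drops to a single bond. The product contains every atom of both reactants, and no bond is lost outright. The product holds a four-membered ring with one oxygen in it. In the product, C3 is the carbonyl carbon of a cyclic ester, with O2 as its ring oxygen. C1 and C8 are stereocentres in the product, each drawn with a defined configuration. Geometries, harmonic frequencies and energies are all computed at B3LYP-D3(BJ)/def2-SVP in the gas phase; for both reaction energies the reactant side's energy is taken off the product side's: a difference between the separate, relaxed molecules of the two sides; the class is one in which two molecules become one; each species counts as an ideal gas at 1 atm, 298.15 K. The electronic reaction energy of this step, -32.9 kcal/mol, becomes -15.2 kcal/mol in free energy: the correction amounts to +17.7 kcal/mol. The entropy term alone comes to +14.3 kcal/mol: the product is one molecule where two moved and turned freely, and that motion is now vibration; the rest of the correction, +3.4 kcal/mol, is zero-point energy and thermal enthalpy. Over all 22,021 computed steps in which two molecules become one, whatever their class, none larger than 28 non-hydrogen atoms, the correction has a median of +18.1 kcal/mol, and four in five lie between +16.1 kcal/mol and +19.7 kcal/mol; so a step of no known class is estimated by its electronic reaction energy plus 18.1 kcal/mol, with 2.0 kcal/mol as the margin. The margin is too narrow for some kinds of joining, though, whose correction is only about 15 kcal/mol. +18.2 kcal/mol is the median correction of 383 counted steps of this one class; four in five of them lie from +17.1 kcal/mol to +19.0 kcal/mol; this step lies inside that range. The reaction energy in free energy of a further step of this class is estimated by its electronic reaction energy plus 18.2 kcal/mol, the margin being 1.1 kcal/mol, that range's farthest reach from its median; neither margin says how accurate a reaction energy is at this level: each measures the spread of the correction. Worked on this step, the rule by the count of molecules gives -14.8 kcal/mol; computed: -15.2 kcal/mol; 0.4 kcal/mol apart, inside the count's margin of 2.0 kcal/mol. Worked with the class's median, -32.9 kcal/mol plus 18.2 kcal/mol comes to -14.7 kcal/mol, 0.5 kcal/mol from the computed -15.2 kcal/mol, inside the class's margin of 1.1 kcal/mol; of the two the rule by the count of molecules lands nearer.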